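What can be read off the drawings before any number is asked for? The alkene is `C=CC`, labelled `C[CH:4]=[CH2:5]`: C4 carries a methyl group and one hydrogen, and C5 is the methylene end. The other molecule is `NC(=O)CC=O`, labelled `NC(=O)C[CH:7]=O`: C7 is the aldehyde carbon, H7 is the hydrogen on it, and a methylene group separates C7 from a primary amide group. The product is `C[CH:4]([CH3:5])[C:7](=O)CC(N)=O`. In it C4-C7 is a new bond, C5-H7 is a new bond, and C7-H7 is lost. C4-C5 drops to a single bond. The reacting atoms C4, C5, H7 and C7 form a ring of four atoms at the transition state.

What would one expect from this alone? The forecaster reasoned that a four-centre addition across an unpolarised alkene should be orbitally disfavoured. It reasoned that the bond from the carbonyl carbon to its hydrogen should be strong, with no helper to weaken it. The forecaster thought the amide group would contribute next to nothing, and it expected the barrier to be that of a thermal four-centre addition. On the sequence, the forecaster argued that H7 is light and that C7-H7 would have to stretch before the alkene could accept anything, so it expected C7-H7 to change before C5-H7. The forecaster pictured the breaking bond as advanced and the new carbon-carbon bond as lagging at the saddle point, so it expected a central transition state. The path should then run in two stages through the one saddle, the forecaster thought: hydrogen transfer, then carbon-carbon closure.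

Before anything is checked, two conventions have to be known. On the bonds, by bond order is meant the Wiberg bond order in the IAO basis, by charge the IAO charge. On the energies, what follows is electronic energy at B3LYP-D3(BJ)/def2-SVP in the gas phase wherever nothing else is named, with each barrier counted from the complex of the two partners.

Where do the four atoms stand close to the top of the path? There are three things to look at: the distance between the two carbons, the place of H7 between C7 and C5, and the energy. In the calculation, at 49% of the stretch of the path in which the bonds change the electronic energy at B3LYP-D3(BJ)/def2-SVP in the gas phase is 51.0 kcal/mol above the complex of the two partners, with C5-H7 at 1.70 Å (bond order 0.15), C4-C7 at 1.82 Å (0.53), C7-H7 at 1.18 Å (0.70). The forecaster's picture of an advanced breaking bond and a lagging carbon-carbon bond does not hold: close to the top, C4-C7 has formed further than C7-H7 has broken.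

How high is the top itself? The saddle point stands for a 52.0 kcal/mol barrier in electronic energy above the complex of the two partners at B3LYP-D3(BJ)/def2-SVP in the gas phase. Does a second functional with a wider basis see the same height on the same geometry? It returns a 52.3 kcal/mol barrier in electronic energy above the complex of the two partners at ωB97M-V/def2-TZVP//B3LYP-D3(BJ)/def2-SVP in the gas phase. As for the height, the blind forecast of 50.0 kcal/mol for the barrier in electronic energy above the complex of the two partners at B3LYP-D3(BJ)/def2-SVP in the gas phase came out 2.0 kcal/mol too low, which counts as a hit.

Where on the path does this top sit? By the computed path, the transition state lies at 54% of the stretch of the path in which the bonds change. Position is judged by another yardstick: the blind forecast that the transition state would be central does not hold: judged by how far the bond changes have come, the transition state is early.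

What remains to be looked at near the product end? The same three distances, and the energy that is left. Here at 96% of the stretch of the path in which the bonds change the electronic energy at B3LYP-D3(BJ)/def2-SVP in the gas phase is 1.9 kcal/mol above the complex of the two partners, with C5-H7 at 1.12 Å (bond order 0.89), C4-C7 at 1.57 Å (0.92), C7-H7 at 1.84 Å (0.05).

Does the path between these points fall into separate parts? The blind forecast that the path would run in two stages does not hold: the path runs in one stage.

And which of the two bonds to H7 moves before the other? The midpoints of the two changes can be set side by side: C7-H7 reaches half of its change at 62% of the stretch of the path in which the bonds change, and C5-H7 reaches half of its change at 64% of that stretch. Concerning the sequence, the blind forecast that C7-H7 would change before C5-H7 along the path stays open: the calculation does not settle it.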